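Let us begin with what is on the board: `C[c:4]1[n:6][n:8][cH:7][n:11][n:10]1.C[CH:2]=[CH2:1]>>C[C@:4]12[N:6]=[N:8][C@H:7]([N:11]=[N:10]1)[CH2:1][C@@H:2]2C`. The six-membered ring `C[c:4]1[n:6][n:8][cH:7][n:11][n:10]1` holds four nitrogens and two carbons. C4 carries a methyl group, C7 carries a hydrogen, and each of these carbons has two ring nitrogens as neighbours. The alkene has a bare methylene end at C1 and a methyl group on C2. Two bonds form, C4-C2 and C7-C1, and the two alkene carbons end up as a bridge across the ring. In the drawn product, C2-C1 drops to a single bond, while N6-N8 and N10-N11 each rise to a double bond.

Now we make our one change. We take the alkene `[CH2:1]=[CH:2]OC(=O)OC`, where an oxygen of the methoxycarbonyloxy group replaces the methyl group on C2. The change therefore sits directly on an atom that gains a bond.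

What would one expect from these structures alone? The forecaster reasoned that the ring would draw on the occupied orbital of the alkene. The forecaster reasoned that partial positive charge would develop on C2. The forecaster judged that a methyl group there would offer weak support. The forecaster expected the oxygen lone pair to give stronger support. The forecaster thought the carbonate carbonyl would weaken that donation but would leave the oxygen ahead of the methyl group. The forecaster concluded that the methoxycarbonyloxy member would have the lower barrier and that a gap of definite size would separate the two.

We settle our convention here: energies are given in electronic energy at ωB97M-V/def2-TZVP//B3LYP-D3(BJ)/def2-SVP in the gas phase, unless something else is named, and a barrier is counted from the separated molecules. The blind forecast that the methoxycarbonyloxy member would have the lower barrier does not hold: the barrier in electronic energy above the separated molecules at ωB97M-V/def2-TZVP//B3LYP-D3(BJ)/def2-SVP in the gas phase for the methyl member, 13.7 kcal/mol, is lower than that for the methoxycarbonyloxy member, 18.5 kcal/mol. On the size of the gap, the blind forecast of 3.0 kcal/mol for the gap by which the methoxycarbonyloxy member would lie below the other, both barriers taken in electronic energy above the separated molecules at ωB97M-V/def2-TZVP//B3LYP-D3(BJ)/def2-SVP in the gas phase, came out 7.8 kcal/mol too large. Going from one member to the other, the barrier in electronic energy above the separated molecules at ωB97M-V/def2-TZVP//B3LYP-D3(BJ)/def2-SVP in the gas phase of the methoxycarbonyloxy member lies 4.8 kcal/mol above that of the methyl member.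

Let us go to the transition states, and we need one definition on the board: the bond orders are of Wiberg's kind, in the IAO basis, at B3LYP-D3(BJ)/def2-SVP. The group stands on C2, and the bond that C2 makes is C4-C2. The two members are about the same in the C4-C2 distance and the mean share of their change in bond order that the two forming bonds have made, all at the transition state.

Now we walk to the other end of the alkene, where C1 meets C7. C7-C1 at the transition state of the methyl member, 2.07 Å, is longer than that bond at the transition state of the methoxycarbonyloxy member, 2.01 Å.

How evenly do the two forming bonds change? The synchronicity at the transition state of the methoxycarbonyloxy member, 0.83, is smaller than that at the transition state of the methyl member, 0.89.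

Where does each step end? The reaction energy in electronic energy between the separate, relaxed molecules of the two sides at ωB97M-V/def2-TZVP//B3LYP-D3(BJ)/def2-SVP in the gas phase for the methyl member, -25.9 kcal/mol, is lower than that for the methoxycarbonyloxy member, -24.6 kcal/mol.

Let us return to the barriers for a moment. The barrier in electronic energy above the separated molecules at B3LYP-D3(BJ)/def2-SVP in the gas phase for the methyl member, 9.7 kcal/mol, is lower than that for the methoxycarbonyloxy member, 12.8 kcal/mol.

Does the C7-C1 distance at the transition state go along with the barrier in this pair?

In this pair the lower barrier in electronic energy above the separated molecules at ωB97M-V/def2-TZVP//B3LYP-D3(BJ)/def2-SVP in the gas phase goes with the longer C7-C1 distance at the transition state.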